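`CC(C)[C:1](C(C)C)=[C:8]=O.C[C:5]#[CH:6]`

The question is what changes in this step, bond by bond, and what correction its reaction energy carries. On the left, C1 of `CC(C)[C:1](C(C)C)=[C:8]=O` bears two isopropyl groups and is doubly bonded to C8, the carbon that bears the oxygen. In `C[C:5]#[CH:6]`, a terminal alkyne, C5 bears a methyl group, C6 bears a hydrogen, and a triple bond joins the two. On the right stands one molecule, `CC(C)[C:1]1(C(C)C)[C:8](=O)[CH:6]=[C:5]1C`. As drawn, from left to right, this step is a [2+2] cycloaddition of a ketene with an alkyne to a cyclobutenone. The alkyne is unsymmetrical, and the drawing fixes one orientation of it. Its methyl-bearing end C5 bonds to C1: C1-C5 forms. Its hydrogen-bearing end C6 bonds to C8: C8-C6 forms. These two new bonds close a four-membered ring. C1-C8 drops to a single bond. C6-C5 is drawn as a double bond on the right, and this double bond lies within the ring. No atom leaves either molecule: every atom of both reactants stands in the product. A reaction energy here is the product side's energy less the reactant side's, taken between the separate, relaxed molecules of the two sides; in this class two molecules become one; energies, geometries and harmonic frequencies alike come from B3LYP-D3(BJ)/def2-SVP, gas phase; each species counts as an ideal gas at 1 atm, 298.15 K. The electronic reaction energy of this step, -45.4 kcal/mol, becomes -28.2 kcal/mol in free energy: the correction amounts to +17.2 kcal/mol. Two molecules end as one, so free motion has turned into vibration: the entropy term alone comes to +14.2 kcal/mol; the rest of the correction, +3.0 kcal/mol, is zero-point energy and thermal enthalpy. Over all 22,021 computed steps in which two molecules become one, whatever their class, none larger than 28 non-hydrogen atoms, the median correction is +18.1 kcal/mol, four in five from +16.1 kcal/mol to +19.7 kcal/mol; so a step of no known class is estimated by its electronic reaction energy plus 18.1 kcal/mol, with 2.0 kcal/mol as the margin. The margin is too narrow for some kinds of joining, though, whose correction is only about 15 kcal/mol. For the 76 steps counted in this class alone the correction has a median of +15.9 kcal/mol and spans +15.0 kcal/mol to +17.3 kcal/mol in four cases of five; this step's own correction lies inside that range. To estimate the reaction energy in free energy of a further step of this class, add 15.9 kcal/mol to its electronic reaction energy and allow 1.4 kcal/mol, that range's farthest reach from its median; the two margins come from how far the corrections scatter; the error of the level itself is in neither. On this step, by the count of molecules alone, -45.4 kcal/mol plus 18.1 kcal/mol gives -27.3 kcal/mol, 0.9 kcal/mol from the computed -28.2 kcal/mol: inside the count's margin of 2.0 kcal/mol. With the class known, -45.4 kcal/mol plus 15.9 kcal/mol comes to -29.5 kcal/mol, which leaves 1.3 kcal/mol to the computed -28.2 kcal/mol, inside the class's margin of 1.4 kcal/mol; here the coarser rule comes nearer.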